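A: On seeing `C[C:3](=O)[C@@H:5](N)[CH2:6]O` fall apart into `N/[CH:5]=[CH:6]\O` and `C[CH:3]=O`, the forecaster thought at once of a four-centre hydrogen shift. H6 leaves C6 and lands on the carbonyl carbon C3. The ring of reacting atoms is H6, C6, C5 and C3.

B: What follows for the bonds, read from the drawings alone?

A: C3-H6 forms. C6-H6 breaks, and C5-C3 breaks. C5-C6 rises to a double bond, with the amino group on C5 and the hydroxy group on C6.

B: And how costly did the forecaster think that would be?

A: The forecaster reasoned that a hydrogen bridging two carbons joined through one atom would force acute angles and poor overlap. It expected such a shift, coupled to cleavage of a carbon-carbon bond, to be expensive in itself.

B: Did it see anything that would ease the climb?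

A: It reasoned that H6 would travel with hydride character toward C3, so that positive charge should build on C6. The forecaster argued that the hydroxy oxygen could donate toward C6, and that the amino group would support the emerging alkene. It expected this polarisation to take something off the barrier, but it thought that the barrier should stay high.

B: And the geometry of the saddle point?

A: The forecaster assumed that the four atoms would have to move as one. It expected H6 to sit roughly midway between C6 and C3, with the breaking bond to hydrogen slightly the tighter of the two contacts. From that placement it concluded that the transition state should be central.

B: Then to the calculation, geometry ahead of energy. Where is the hydrogen?

A: On the side of the new bond, the optimised saddle point has C3-H6 at 1.28 Å at the transition state. The forecast of 1.42 Å for C3-H6 is 0.14 Å longer than the calculated value and counts as a hit.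

B: What about the bond H6 is leaving?

A: It starts with C6-H6 at 1.11 Å at the reactant end of the path, and the saddle point shows C6-H6 at 1.68 Å at the transition state. For this distance, the forecast of 1.38 Å for C6-H6 is 0.30 Å shorter than the calculated value. The guess that the breaking bond would be the tighter of the two contacts does not hold: H6 sits nearer to C3 than to C6.

B: What does the motion across the top consist of?

A: The structure carries a single imaginary frequency of 1105i cm-1. Within that mode, C6-H6 makes up 67% of the stretching of the three forming and breaking bonds in the imaginary mode, and C5-C3 makes up 7% of the stretching of the three forming and breaking bonds in the imaginary mode.

B: The carbon-carbon bond, then. How stretched is it?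

A: The reactant has C5-C3 at 1.55 Å at the reactant end of the path, and at the top one finds C5-C3 at 1.73 Å at the transition state.

B: Lengths are one yardstick. How far have the bonds come electronically?

A: A word on terms: by bond order is meant the Wiberg bond order in the IAO basis, by charge the IAO charge, at B3LYP-D3(BJ)/def2-SVP. On that scale C6-H6 stands at 75% of its change in bond order at the transition state, while C5-C3 stands at 30% of its change in bond order. For the new bond, C3-H6 stands at 65% of its change in bond order.

B: Does the sequence along the path say the same of the carbon-carbon bond?

A: Along the path C5-C3 lags behind C6-H6, and along the path C5-C3 lags behind C3-H6. Still, along the path the bonds change in one stage.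

B: Where does that put the saddle point overall?

A: The three forming and breaking bonds have made 57% of their change in bond order on average at the transition state. Regarding its position, the blind forecast that the transition state would be central holds: this is a central transition state.

B: Now the height. On what footing are the energies quoted?

A: The convention is this: unless something else is named, an energy here is an electronic energy at ωB97M-V/def2-TZVP on geometries from B3LYP-D3(BJ)/def2-SVP in the gas phase, and a barrier is counted from the minimum at the reactant end of the path.

B: What separates the two ends of the path?

A: The fragmentation comes with a reaction energy in electronic energy between the minima at the two ends of the path at ωB97M-V/def2-TZVP//B3LYP-D3(BJ)/def2-SVP in the gas phase that comes to 19.5 kcal/mol.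

B: And the climb itself?

A: The computed path has a barrier in electronic energy above the minimum at the reactant end of the path at ωB97M-V/def2-TZVP//B3LYP-D3(BJ)/def2-SVP in the gas phase that comes to 77.1 kcal/mol. The blind forecast of 65.0 kcal/mol for the barrier in electronic energy above the minimum at the reactant end of the path at ωB97M-V/def2-TZVP//B3LYP-D3(BJ)/def2-SVP in the gas phase lies 12.1 kcal/mol under the calculated value.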